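`O=[N+]([O-])c1ccc([C:11]2=[CH:4][C@@:10]3(Cl)[C:2](=O)[O:8][C@@H:3]2[CH:6]=[CH:1]3)cc1>>O=[C:2]=[O:8].O=[N+]([O-])c1ccc(-[c:11]2[cH:3][cH:6][cH:1][c:10](Cl)[cH:4]2)cc1`

`O=[N+]([O-])c1ccc([C:11]2=[CH:4][C@@:10]3(C(F)(F)F)[C:2](=O)[O:8][C@@H:3]2[CH:6]=[CH:1]3)cc1>>O=[C:2]=[O:8].O=[N+]([O-])c1ccc(-[c:11]2[cH:3][cH:6][cH:1][c:10](C(F)(F)F)[cH:4]2)cc1`

The two reactions shown share their class: either one, taken from left to right as drawn, is a retro-Diels-Alder loss of carbon dioxide from the bicyclic adduct of a 2-pyrone and an alkyne.

The chloro member and the trifluoromethyl member share one skeleton and one change. On the left-hand side of each stands a single bicyclic lactone: a six-membered carbon ring of C10, C4, C11, C3, C6 and C1, spanned between C10 and C3 by a two-atom bridge of the carbonyl carbon C2 and the ring oxygen O8. That carbon ring has two double bonds, C4-C11 and C1-C6, and C11 carries a nitrophenyl group. On the right-hand side of each stand two molecules: carbon dioxide, made up of C2, O8 and the carbonyl oxygen, and a second molecule in which the six ring carbons form a benzene ring.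

Two bonds break, C10-C2 and C3-O8, and the bridge is gone. No pair of atoms that was apart on the left-hand side is joined on the right-hand side. O8-C2 rises to a double bond. C10-C1, C10-C4, C6-C3 and C3-C11 gain double-bond character as bonds of the benzene ring, and C1-C6 and C4-C11, drawn double on the left-hand side, become bonds of that same ring.

The one group that is changed sits on C10: a chlorine atom in the chloro member, a trifluoromethyl group in the trifluoromethyl member. On the left-hand side C10 is a bridgehead, and the group stands directly on an atom whose bond to C2 breaks. On the right-hand side the group stands on C10 of the benzene ring, with C4 between it and C11, the carbon bearing the nitrophenyl group.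

The level B3LYP-D3(BJ)/def2-SVP and the gas phase are common to the four reaction energies; lower means further towards the negative; at 1.0 kcal/mol or less apart, two reaction energies are too close to call; right-hand side less left-hand side, taken between the separate, relaxed molecules of the two sides: that is either member's reaction energy; the four numbers rest on the structures optimised at B3LYP-D3(BJ)/def2-SVP, on which the harmonic frequencies are computed at the same level; in the free energies the temperature is 298.15 K and each molecule is an ideal gas at 1 atm; one molecule ends as two in both reactions: translation and rotation are gained at the cost of vibration, a gain of entropy that the free energy counts and the electronic energy does not.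

In electronic energy the reaction energy of the chloro member is -52.0 kcal/mol and that of the trifluoromethyl member -49.2 kcal/mol; the difference comes to 2.8 kcal/mol, and the lower value belongs to the chloro member.

In free energy the chloro member shows a reaction energy of -65.1 kcal/mol, the trifluoromethyl member one of -63.1 kcal/mol, so that the chloro member lies 2.0 kcal/mol lower.

The difference, the trifluoromethyl member's reaction energy less the chloro member's, is what a formal exchange would cost or give: the trifluoromethyl member's reaction forwards together with the chloro member's backwards.

The step from electronic energy to free energy changes the reaction energy of the chloro member by -13.1 kcal/mol and that of the trifluoromethyl member by -13.9 kcal/mol; with its sign, the difference is +2.8 kcal/mol before and +2.0 kcal/mol after the change, 0.8 kcal/mol apart.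

The count for this class covers 326 pairs built from 245 reactions: a pair's difference changes by a median of 0.4 kcal/mol, against 13.4 kcal/mol for a reaction energy alone, both as sizes; in eight pairs out of ten the change is 0.8 kcal/mol or less; of 247 pairs with a lower member in electronic energy, that member is still the lower in free energy in 213, the other one in none, and the call is too close in 34; this pair was itself counted.

For one more pair from the class, carry the difference in electronic energy over unchanged; eight times out of ten the difference in free energy lies within 0.8 kcal/mol of that; the ranking is kept in 213 of 247 ranked pairs; one reaction energy alone shifts by 13.4 kcal/mol in the median, at least double the 0.4 kcal/mol of a difference; the accuracy of the harmonic treatment is not what these counts test.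

In this pair the difference changes by 0.8 kcal/mol, within the rule's 0.8 kcal/mol; the chloro member stays the lower member, in electronic energy and in free energy.

How often such an estimate holds was counted on some computed cases of the class; for further cases it may hold less often.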